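I start where the forecaster started. It saw the drawn structures, the bonds that change, the level and the medium. It saw no number of the calculation. So I look at the same drawing and commit to nothing it cannot show.

The reaction as drawn is `CCOc1cccc[n:2]1.C=CC[CH2:6][Cl:8]>>C=CC[CH2:6][n+:2]1ccccc1OCC.[Cl-:8]`.

The step drawn here, read from left to right, is a Menshutkin-type alkylation of an azine at nitrogen by an alkyl halide.

Partner A is `CCOc1cccc[n:2]1`, which bears N2, and partner B is `C=CC[CH2:6][Cl:8]`, which bears C6 and Cl8.

Now I read the drawing. Partner A is a ring of six atoms. N2 is the ring nitrogen. The ethoxy group stands on the ring carbon next to N2. Partner B is an open chain. C6 is the chain end that carries Cl8. The double bond lies at the other end of that chain, and one carbon stands between it and C6. Two bonds are on the list. N2-C6 forms. C6-Cl8 breaks. That much is certain from the drawing alone.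

Next comes the forecaster's reasoning, in order. The forecaster reasoned that the double bond would give C6 no help. It judged chloride a moderate leaving group. It expected the ethoxy group beside N2 to get in the way of the incoming chain and add to the barrier. The forecaster guessed a figure for the barrier from these points. At the saddle point it expected C6-Cl8 to be stretched past its normal length. The forecaster expected N2-C6 to stay long there. It reasoned that a neutral nucleophile and a product pair held by the solvent would put the transition state midway. The forecaster expected bond breaking and bond making to be balanced, and it judged the position central.

That is the whole forecast. Now I take the calculation one item at a time, geometry to begin with.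

I go to the bond that must break. At the start of the path, the calculation has a C6-Cl8 distance of 1.84 Å at the reactant end of the path. Then I move to the saddle point. The breaking bond there stands at a C6-Cl8 distance of 2.35 Å at the transition state. The forecast of 2.40 Å for C6-Cl8 is 0.05 Å longer than the calculated value and counts as a hit.

Now the bond that must form. The optimised structure has an N2-C6 distance of 2.25 Å. The forecast of 2.10 Å for N2-C6 is 0.15 Å shorter than the calculated value and counts as a hit.

Where does that bond end up? The finished bond has an N2-C6 distance of 1.48 Å at the product end of the path. One more piece of geometry, back at the saddle point. The three reacting atoms make an angle N2-C6-Cl8 of 165° at the transition state.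

Lengths are settled. I need bond orders and charges now. Charges are IAO charges and bond orders are Wiberg bond orders in the IAO basis, at B3LYP-D3(BJ)/ma-def2-SVP (with p functions on hydrogen).

The saddle point carries N2-C6 with a bond order of 0.27 at the transition state and C6-Cl8 with a bond order of 0.47. How far along is each bond? N2-C6 has covered 29% of the way to its product bond order, and C6-Cl8 has covered 50% of the way to its product bond order. Both bonds go into one figure as well: the two forming and breaking bonds have made 40% of their change in bond order on average. And the sequence? At the transition state, C6-Cl8 is further along than N2-C6. So bond breaking and bond making are less balanced than the forecaster expected. The path has a single stage.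

Now the position of the saddle point. The blind forecast that the transition state would be central does not hold: the saddle point is early.

Charges next, each atom beside its own start. For the nitrogen, I set N2 with a charge of -0.35 e at the reactant end of the path beside N2 with a charge of -0.24 e at the transition state. The carbon gives C6 with a charge of -0.20 e at the reactant end of the path and C6 with a charge of -0.05 e at the transition state. The chlorine closes the set with Cl8 with a charge of -0.19 e at the reactant end of the path and Cl8 with a charge of -0.65 e at the transition state. Now I count by partner. Partner A has given up 0.22 e of charge at the transition state, and partner B has taken up 0.22 e of charge at the transition state.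

That leaves the energies. Unless something else is named, an energy here is an enthalpy at ωB97M-V/def2-TZVP on geometries from B3LYP-D3(BJ)/ma-def2-SVP (with p functions on hydrogen) in a conductor-like polarizable continuum model of acetonitrile, and a barrier is counted from the complex of the two partners; the geometries were optimised in that medium too.

What does it cost each partner to take its shape at the saddle point? On that question, the electronic distortion energy of partner A at B3LYP-D3(BJ)/ma-def2-SVP (with p functions on hydrogen) in a conductor-like polarizable continuum model of acetonitrile, 1.3 kcal/mol, is smaller than that of partner B, 22.9 kcal/mol. Against that cost stands an electronic interaction energy of -10.6 kcal/mol between the two distorted partners at the transition state at B3LYP-D3(BJ)/ma-def2-SVP (with p functions on hydrogen) in a conductor-like polarizable continuum model of acetonitrile.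

Now the balance of the whole step. It is a reaction energy in enthalpy between the minima at the two ends of the path at ωB97M-V/def2-TZVP//B3LYP-D3(BJ)/ma-def2-SVP (with p functions on hydrogen) in a conductor-like polarizable continuum model of acetonitrile that comes to -10.7 kcal/mol.

Two heights remain, and I take them one at a time. From the separated molecules, the calculation has a 13.7 kcal/mol barrier in electronic energy above the separated molecules at B3LYP-D3(BJ)/ma-def2-SVP (with p functions on hydrogen) in a conductor-like polarizable continuum model of acetonitrile.

One figure is left, the one I have been heading toward. The calculation arrives at a 23.4 kcal/mol barrier in enthalpy above the complex of the two partners at ωB97M-V/def2-TZVP//B3LYP-D3(BJ)/ma-def2-SVP (with p functions on hydrogen) in a conductor-like polarizable continuum model of acetonitrile. The blind forecast of 27.0 kcal/mol for the barrier in enthalpy above the complex of the two partners at ωB97M-V/def2-TZVP//B3LYP-D3(BJ)/ma-def2-SVP (with p functions on hydrogen) in a conductor-like polarizable continuum model of acetonitrile lies 3.6 kcal/mol over the calculated value.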